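Start at the reactant end of the path, before any bond has started to change. Two molecules are present there, the amine borane `[BH3-:8][NH3+:7]` and the ketone `C[C:9](CC1CC1)=[O:5]`. The other end of the path holds `[BH2:8][NH2:7]` and the alcohol `C[C@@H:9](CC1CC1)[OH:5]`. As drawn, from left to right, this step is a transfer of two hydrogens from an amine borane to a carbonyl group.

Take the amine borane first. Boron B8 and nitrogen N7 are bonded to each other, and as drawn B8 carries a formal negative charge and N7 a formal positive one. Each of these two atoms holds three hydrogens. Two of those six hydrogens take part in the step: H8 on B8 and H7 on N7. The remaining two on boron and the remaining two on nitrogen stay where they are.

Now the ketone. Its carbonyl carbon C9 is double-bonded to O5, and O5 has no other neighbour. C9 has two further neighbours, a methyl group and a methylene group. That methylene group is joined to a cyclopropyl ring, a ring of three carbons, so the ring stands one carbon away from C9. Neither C9 nor O5 carries a hydrogen in the ketone.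

Now the bonds. Two bonds form: H8-C9 and H7-O5. Two bonds break: B8-H8 and H7-N7. So H8 goes from boron to carbon, and H7 goes from nitrogen to oxygen. C9-O5 drops to a single bond. B8 and N7 stay bonded to each other in the product, and the formal charges drawn on them are gone. No carbon-carbon bond changes, and the methyl group, the methylene group and the cyclopropyl ring all appear unchanged in the alcohol.

At the product end, C9 bears the former H8, the hydroxyl group made of O5 and the former H7, the methyl group and the methylene group. Those are four different groups on one carbon, and the alcohol is drawn with one definite configuration at C9. The boron-nitrogen product keeps two hydrogens on B8 and two on N7. A ketone has become a secondary alcohol, and the reagent has lost one hydrogen from each of its two heavy atoms.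

How far a bond has come means the share that it has made of its change in Wiberg bond order between the path's two ends; energies are electronic, at B3LYP-D3(BJ)/def2-SVP, in the gas phase, counted from the complex of the two partners. 14.2 kcal/mol up to the saddle point, -10.1 kcal/mol from end to end of the path. The saddle point has H7-O5 at 1.30 Å (bond order 0.34), H8-C9 at 1.42 Å (bond order 0.39), H7-N7 at 1.19 Å (bond order 0.55) and B8-H8 at 1.35 Å (bond order 0.54). 39%: so far, on the mean, the four forming and breaking bonds have come at the saddle point; over 97 steps of the class, computed alike, the median is 38%, and the middle eight tenths run from 35% to 41%: this step lies inside that span. Cut in two at their median reaction energy, -15.3 kcal/mol, these steps stand so: the more downhill half has its saddle points at a median of 38%, the other half at 39%: within a point of each other: in this class the two halves do not part; this step is of the less downhill half. Three classes computed alike, in the order of their median reaction energies, each with that median and with the median of how far the bonds have come at its saddle points: a 1,3-dipolar cycloaddition of a nitrile ylide to an alkyne, 46 steps: -91.5 kcal/mol, 16%; this step's class, 97 steps: -15.3 kcal/mol, 38%; a [2+2] cycloreversion of a beta-lactam to an alkene and an isocyanate, 34 steps: +13.8 kcal/mol, 66%. Within 3 points of the median of this step's class: there lie eight of ten or more of its steps, and so much a next step of the class has to allow for.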